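Notes to self on the ketoamide fragmentation. What the forecaster could see: the structures, the list of bonds that change, the level and the medium. What it could not see: any computed number. The reactant is `CCCC(=O)C(N)=O`, with labels `C[CH2:6][CH2:7][C:8](=[O:1])[C:2](N)=O`. It goes to carbon monoxide `[C-:8]#[O+:1]`, propene `[CH2:7]=[CH:6]C` and formamide `N[CH:2]=O`. Reading the drawn structures: C2-C8 breaks, C7-C8 breaks, C6-H6 breaks, and C2-H6 forms. That frees C8 with its oxygen O1, leaves a double bond between C6 and C7, and puts H6 on the amide carbon.

Now the reasoning from the structures alone. The forecaster pictured a ring of five atoms at the transition state, made of H6, C6, C7, C8 and C2. It reasoned that such a ring is geometrically awkward for the hydrogen, which would have to travel across the leaving carbonyl carbon to reach C2. The forecaster thought that the groups would help only slightly. It reasoned that cutting two carbon-carbon bonds and a carbon-hydrogen bond in one event should cost a very high electronic barrier. For the geometry, the forecaster expected C2-C8 to be stretched but still partly there at the transition state. It expected C2-H6 to be partly made, with the hydrogen still closer to C6. The forecaster judged that bond making and bond breaking would stand at roughly the same middle stage, so that the transition state should be central.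

On to the calculation, geometry before energy. The path runs in one stage, and the saddle point carries a single imaginary frequency of 761i cm-1. In that mode, C6-H6 makes up 54% of the stretching of the four forming and breaking bonds in the imaginary mode, and C2-H6 makes up 33% of the stretching of the four forming and breaking bonds in the imaginary mode. The new bond to hydrogen starts the lengths: the optimised structure has a C2-H6 distance of 1.25 Å at the transition state, on the way to a C2-H6 distance of 1.12 Å at the product end of the path. The blind forecast of 1.35 Å for C2-H6 at the transition state was 0.10 Å too long, which counts as a hit. The bond between the two carbonyl carbons goes from a C2-C8 distance of 1.55 Å at the reactant end of the path to a C2-C8 distance of 2.16 Å at the transition state. For this length, the forecast of 2.15 Å for C2-C8 was 0.01 Å too short, which counts as a hit. The other two breaking bonds show a C6-H6 distance of 1.52 Å and a C7-C8 distance of 1.86 Å.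

For the energy I need the convention: the level is ωB97M-V/def2-TZVP//B3LYP-D3(BJ)/def2-SVP in the gas phase and the energies are given in electronic energy, unless something else is named; a barrier is counted from the minimum at the reactant end of the path. The climb comes out as an 83.9 kcal/mol barrier in electronic energy above the minimum at the reactant end of the path at ωB97M-V/def2-TZVP//B3LYP-D3(BJ)/def2-SVP in the gas phase. The blind forecast of 75.0 kcal/mol for the barrier in electronic energy above the minimum at the reactant end of the path at ωB97M-V/def2-TZVP//B3LYP-D3(BJ)/def2-SVP in the gas phase was 8.9 kcal/mol too low. Between the ends of the path lies a 30.2 kcal/mol reaction energy in electronic energy between the minima at the two ends of the path at ωB97M-V/def2-TZVP//B3LYP-D3(BJ)/def2-SVP in the gas phase.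

How far have the bonds come at the saddle point? A word on definitions: the charges are IAO charges and the bond orders are of Wiberg's kind, in the IAO basis, at B3LYP-D3(BJ)/def2-SVP. Bond by bond, C2-H6 stands at 68% of its change in bond order at the transition state, C2-C8 stands at 69% of its change in bond order and C6-H6 stands at 69% of its change in bond order. Then C7-C8 stands at 43% of its change in bond order. Over the set, the four forming and breaking bonds have made 62% of their change in bond order on average. Regarding where the saddle point sits, the blind forecast that the transition state would be central does not hold: the transition state is late.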